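I read the bonds to make and to break by their labels from the drawing: `CO[C:8](=[CH2:5])[CH-:9][N+:3](c1ccccc1F)=[CH2:7]>>CO[C:8]1=[CH:9][N:3](c2ccccc2F)[CH2:7][CH2:5]1`. C7-C5 forms. That is the one new sigma bond, and no bond breaks. N3-C7 drops to a single bond. C8-C5 drops to a single bond. C9-C8 rises to a double bond. Now the charges. The reactant carries a formal plus on N3 and a formal minus on C9. The product carries neither charge. What stays put? The methoxy group stays on C8, and the fluorophenyl ring stays on N3. C7 and C5 are the two ends of the chain that runs through N3, C9 and C8, so a ring closes. The product holds a five-membered ring with one nitrogen in it. The step drawn here, read from left to right, is a 1,5-electrocyclisation of a C-vinyl azomethine ylide.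

The bond to watch is C7-C5. How high is the barrier on the way to it? From which starting point do I count that barrier? What happens to the number when the energy method changes on the same geometries? I fix my convention now: unless the sentence names something else, read every energy as electronic energy at ωB97M-V/def2-TZVP on geometries from B3LYP-D3(BJ)/def2-SVP in the gas phase and every barrier as measured from the reactant at its lowest located minimum. On that count, the step has a 10.1 kcal/mol barrier at ωB97M-V/def2-TZVP//B3LYP-D3(BJ)/def2-SVP in the gas phase, in electronic energy, above the reactant at its lowest located minimum.

Now the starting point. I keep the saddle point and move the zero. The minimum at the reactant end of the path is a starting point of its own. Counted from there, the step has an 8.0 kcal/mol barrier at ωB97M-V/def2-TZVP//B3LYP-D3(BJ)/def2-SVP in the gas phase, in electronic energy, above the minimum at the reactant end of the path. I keep both numbers, as two counts of one saddle point.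

Next I hold the geometries and change the method. One set of structures, the saddle point and the minima on both sides as optimised at B3LYP-D3(BJ)/def2-SVP, gives a barrier in electronic energy above the reactant at its lowest located minimum in the gas phase of 10.6 kcal/mol at B3LYP-D3(BJ)/def2-SVP, 9.3 kcal/mol at M06-2X/6-31G(d), 10.6 kcal/mol at ωB97X-D/def2-SVP and 10.1 kcal/mol at ωB97M-V/def2-TZVP. I take the shifts one at a time, each against the method that made the geometries. From B3LYP-D3(BJ)/def2-SVP to M06-2X/6-31G(d)//B3LYP-D3(BJ)/def2-SVP the barrier, counted from the reactant at its lowest located minimum, falls by 1.3 kcal/mol; both barriers are in electronic energy in the gas phase. From B3LYP-D3(BJ)/def2-SVP to ωB97X-D/def2-SVP//B3LYP-D3(BJ)/def2-SVP the barrier, counted from the reactant at its lowest located minimum, moves by 0.0 kcal/mol: the two values count as about the same; both barriers are in electronic energy in the gas phase.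

One question remains: where does the step lead? The step has a -46.3 kcal/mol reaction energy at B3LYP-D3(BJ)/def2-SVP in the gas phase, in electronic energy, between the minima at the two ends of the path. The path ends with a -49.9 kcal/mol reaction energy at ωB97M-V/def2-TZVP//B3LYP-D3(BJ)/def2-SVP in the gas phase, in electronic energy, between the minima at the two ends of the path.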